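The forecaster saw only the drawn structures, the list of bonds that change, and the method to be used. It saw no energy, no distance and no bond order from the calculation. The starting material is `C=[C:6](/[C:2](N)=[CH:4]\C)[N:9](C)N`, an open chain in which N9 sits on C6, C6 is joined to C2, and C2 is double-bonded to C4. The product is `C=[C:6]1[C-:2](N)[C@H:4](C)[N@@+:9]1(C)N`. In it N9-C4 forms, so a four-membered ring closes through N9, C6, C2 and C4. As drawn, N9 ends up with four substituents and a formal positive charge, and C2 carries a formal negative charge. No bond breaks.

The forecaster reasoned that the lone pair on N9 would have to reach back to a carbon only three atoms away along the chain. It thought the approach to C4 would be awkward in so small a ring. The forecaster judged that the amino group on N9 would do little for the attacking lone pair. It argued that the amino group on C2 should make a negative charge there harder to carry. With no surroundings to screen the separated charges, the forecaster expected the product to lie high above the starting material. From that it inferred that the transition state should look like the product, with the new bond already largely made. The forecaster concluded that the barrier would be high and that the N9-C4 distance at the saddle point should be close to that of a single bond.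

Now to the computed geometry, starting with the one new bond. The reacting atoms form a ring of four at the saddle point, and the optimised structure there has an N9-C4 distance of 1.86 Å at the transition state. On that distance, the forecast of 1.90 Å for N9-C4 came out 0.04 Å too long, which counts as a hit. For reference, the closed ring shows an N9-C4 distance of 1.56 Å at the product end of the path.

How far has the bonding come at that point? A note on terms: by bond order is meant the Wiberg bond order in the IAO basis, by charge the IAO charge. The new bond carries a bond order of 0.59 for N9-C4 at the transition state, and N9-C4 has covered 67% of the way to its product bond order. Along the carbon chain the calculation finds a bond order of 1.17 for C2-C4 and a bond order of 1.30 for C6-C2. The charges on the two atoms that join can be followed as well. C4 starts with -0.21 e on C4 at the reactant end of the path and has 0.02 e on C4 at the transition state. N9 starts with -0.08 e on N9 at the reactant end of the path and has 0.04 e on N9 at the transition state. As for the course of the path, the path has a single stage. The blind forecast that the transition state would be late holds: this is a late transition state.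

That leaves the energies. The convention is this: the level is B3LYP-D3(BJ)/def2-SVP in the gas phase and the energies are given in electronic energy, unless something else is named; a barrier is counted from the minimum at the reactant end of the path. The ring closure comes with a 57.1 kcal/mol reaction energy in electronic energy between the minima at the two ends of the path at B3LYP-D3(BJ)/def2-SVP in the gas phase. Two other functionals were tried on the same geometries. One yields a 70.1 kcal/mol barrier in electronic energy above the minimum at the reactant end of the path at M06-2X/def2-TZVP//B3LYP-D3(BJ)/def2-SVP in the gas phase. The other yields a 69.4 kcal/mol barrier in electronic energy above the minimum at the reactant end of the path at ωB97M-V/def2-TZVP//B3LYP-D3(BJ)/def2-SVP in the gas phase. At the level used for the geometries, the climb to the saddle point is a 69.6 kcal/mol barrier in electronic energy above the minimum at the reactant end of the path at B3LYP-D3(BJ)/def2-SVP in the gas phase. Regarding its height, the blind forecast of 42.0 kcal/mol for the barrier in electronic energy above the minimum at the reactant end of the path at B3LYP-D3(BJ)/def2-SVP in the gas phase came out 27.6 kcal/mol too low.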